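Reading the drawing for my own later use, `COC(=O)[C@@H]1[C@@H](S(C)(=O)=O)[C@@H:2]2[N:6]=[N:9][C@@:3]1(C)[N:5]=[N:1]2>>COC(=O)[C@@H]1[C@@H](S(C)(=O)=O)[CH:2]=[N:6][N:9]=[C:3]1C.[N:1]#[N:5]`: C3 carries a methyl group and C2 carries one hydrogen. Each of these two atoms has a ring carbon next to it with a substituent of its own. The neighbour of C3 bears the methyl ester group, and the neighbour of C2 bears the methylsulfonyl group; those two neighbours are bonded to each other, and each has one hydrogen as well. C2 and C3 are linked three ways in the reactant: through that pair of carbons, through N6 and N9, which share a double bond, and through N1 and N5, which share another. C2 is bonded to N1 and N6, and C3 is bonded to N5 and N9.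

The step is a loss of dinitrogen. C3-N5 breaks and N1-C2 breaks. N1 and N5 leave as one molecule of dinitrogen, held by a triple bond. In the remaining piece, C2-N6 rises to a double bond, C3-N9 rises to a double bond, and N6-N9 drops to a single bond. That piece is a six-membered ring with two adjacent nitrogens, in which C2 bears its hydrogen and C3 its methyl group.

For this reaction's class there is a card (the numbers of one class's reactions, counted together), made from 30 reactions that we computed ourselves; as drawn, each is a retro-Diels-Alder loss of dinitrogen from the bridged adduct of an azine and an alkene or allene; all of them start from the adduct of 3-methyl-1,2,4,5-tetrazine and an (E)-1,2-disubstituted alkene. Energies are electronic energies at ωB97M-V/def2-TZVP//B3LYP-D3(BJ)/def2-SVP in the gas phase; a barrier counts from the minimum at the reactant end of the path. 12.0 kcal/mol is the card's median barrier, and 11.4 kcal/mol to 13.0 kcal/mol holds eight of ten of its barriers. With each member left out in turn, the median of the others misses its barrier by 0.6 kcal/mol on the mean and comes within two kcal/mol for 100% of them. Made without this reaction, the estimate is 12.1 kcal/mol. Calculated, this reaction's barrier is 11.7 kcal/mol. The range of eight in ten of the card's barriers has this one inside it. The estimate came out 0.4 kcal/mol too high, a miss smaller than the card's mean error of 0.6 kcal/mol. Of the two breaking bonds the card counts, in each reaction, the shorter and the longer; at the saddle point, eight of ten of the card's reactions show the shorter breaking bond (N1-C2 here) at 1.77 Å to 1.81 Å; estimate 1.79 Å, calculation 1.78 Å; eight of ten of the card's reactions show the longer breaking bond (C3-N5 here) at 1.81 Å to 1.85 Å; estimate 1.83 Å, calculation 1.83 Å.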